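`CCC(C)(C)[CH:2]=[O+:9][BH3-:8]`

C2 carries one hydrogen and a neighbouring carbon that bears two methyl groups and an ethyl group. O9 is joined to C2 by a double bond and to B8 by a single bond, and B8 carries three hydrogens, H8 among them. The reaction as drawn is `CCC(C)(C)[CH:2]=[O+:9][BH3-:8]>>CCC(C)(C)[CH2:2][O:9][BH2:8]`.

As drawn, from left to right, this step is a hydride shift from boron to carbon in the Lewis adduct of a borane and a carbonyl compound.

What is each molecule? On the left, one molecule has a formal positive charge on O9 and a formal negative charge on B8. On the right, one molecule has no formal charges: C2 carries two hydrogens, and O9 stands between C2 and B8, with a single bond to each. B8 carries two hydrogens.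

Which bonds are new, and which are gone? H8 passes from B8 to C2: H8-C2 forms and B8-H8 breaks. C2-O9 drops to a single bond.

Both levels are run on one set of geometries, from B3LYP-D3(BJ)/def2-SVP; by reaction energy is meant the difference between the reactant and the product, each at its lowest located minimum; the energies are electronic, in the gas phase.

The reaction energy of this step is -39.3 kcal/mol at M06-2X/def2-TZVP, -37.0 kcal/mol at ωB97M-V/def2-TZVP; that is a shift of +2.3 kcal/mol.

Among the 253 steps counted for this class, the shift has its median at +2.2 kcal/mol; +1.8 kcal/mol to +2.6 kcal/mol holds eight of ten; among those counted, this step lies inside that span.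

As to a further step of the class, add 2.2 kcal/mol to its reaction energy at M06-2X/def2-TZVP to estimate the one at ωB97M-V/def2-TZVP, allowing 0.4 kcal/mol (how far the span above reaches from its median); such a margin covers the move from one level to the other and says nothing of the error left at the second.

Applied to this step, the rule turns -39.3 kcal/mol into -37.1 kcal/mol (plus 2.2 kcal/mol), where ωB97M-V/def2-TZVP gives -37.0 kcal/mol; the difference, 0.1 kcal/mol, is inside the margin.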